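Which bonds between named atoms have to be made and broken here? You read them off the reaction as drawn: `COC[CH2:1][CH2:5][N+:6](C)(C)[CH2-:7]>>C[N:6](C)[CH3:7].COC[CH:1]=[CH2:5]`. As drawn, from left to right, this step is an alpha',beta elimination of a free ammonium ylide over five centres, the ylide carbon taking the beta hydrogen, giving an alkene and a tertiary amine.

What do you have on the left? One molecule, an ammonium ylide: N6 carries the formal positive charge and two methyl groups, and it is bonded to C7, the methylene carbon with the formal negative charge, and to C5. C5 is a methylene joined to C1, and C1 carries H1, one further hydrogen and the methoxymethyl group. What changes? H1 passes from C1 to C7: H1-C7 forms and H1-C1 breaks. C5-N6 breaks too, and C1-C5 rises to a double bond. On the right you have two molecules: neutral trimethylamine, with C7 as a methyl group on N6, and allyl methyl ether, with C5 as its methylene end.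

Barriers are told in electronic energy, at B3LYP-D3(BJ)/def2-SVP; each barrier stands above the reactant at its lowest located minimum; no structure was relaxed in a solvent model: each such model acts on the gas-phase geometries as they are. This step has a barrier of 5.5 kcal/mol in the gas phase and one of 11.2 kcal/mol in a conductor-like polarizable continuum model of acetonitrile, and the shift is +5.7 kcal/mol. In the class as counted, 35 steps, eight of ten shifts lie from +4.5 kcal/mol to +7.9 kcal/mol, around a median of +6.3 kcal/mol; this step, itself counted, lies within that span. Turning to a further step of this class, the class's rule gives that step's barrier in the conductor-like model of acetonitrile as the one in the gas phase plus 6.3 kcal/mol, the margin being 1.8 kcal/mol, the farthest that the span runs from its median; the margin tells how well the one medium's barrier can stand in for the other's, nothing on the continuum model's accuracy. On the present step 5.5 kcal/mol plus 6.3 kcal/mol comes out at 11.8 kcal/mol, and the calculation in the conductor-like model of acetonitrile has 11.2 kcal/mol; the gap, 0.6 kcal/mol, lies inside the margin; the barrier in the gas phase, left as it is, lies 5.7 kcal/mol from the value computed in the conductor-like model of acetonitrile.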